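`C/[C:4](=[C:7](\O)[C:5](=O)O)[NH2:1]`

An amino group and a methyl group sit on C4, and a hydroxyl group and a carboxylic acid group sit on C7, in the reaction drawn as `C/[C:4](=[C:7](\O)[C:5](=O)O)[NH2:1]>>C[C:4]#[C:7]O.O=[C:5](O)[NH2:1]`. A class here gathers steps in which the same bonds change; in this step a carbon-nitrogen bond forms, a carbon-carbon bond breaks, a carbon-nitrogen bond breaks and a carbon-carbon double bond becomes a triple bond; its fellow members are steps that start from one molecule, from a public data set, recomputed here. Membership goes by the changing bonds and by which of them share an atom, not by what else the molecule bears; the largest member has 10 non-hydrogen atoms. The reactant is one open-chain molecule, at once an enol and an enamine: C7 is the enol carbon, C4 is the enamine carbon, and the two are joined by the drawn double bond. C5 is the carboxylic acid carbon, bonded to C7 and bearing a carbonyl oxygen and a hydroxyl oxygen. The double bond is drawn with N1 and C5 on the same side. Two bonds break: C4-N1 is lost from the enamine carbon, and C5-C7 is lost from the enol carbon. At the saddle point the reacting atoms N1, C4, C7 and C5 form a ring of four atoms. One product is an ynol, in which C7-C4 rises to a triple bond, with C4 bearing the methyl group and C7 the hydroxyl group. The other product is carbamic acid, where the new C5-N1 bond gives C5 the amino group beside its two oxygens. Measured from the minimum at the reactant end of the path, the two barriers share one level, B3LYP-D3(BJ)/def2-SVP in the gas phase, which also gave geometries and harmonic frequencies; in this class one molecule passes through the saddle point. The zero-point energy is the vibrational energy left at absolute zero; the saddle point's share less the starting point's is added to the electronic barrier. In electronic energy the barrier is 95.9 kcal/mol, with zero-point energy 92.9 kcal/mol: this step's correction comes to -3.0 kcal/mol. Among 50 steps of this class the correction runs from -3.8 kcal/mol to -2.2 kcal/mol in four cases of five, with -2.8 kcal/mol as its median; the step told here lies inside that range. To estimate a further step of this class, take 2.8 kcal/mol off its electronic barrier and expect to be within 1.0 kcal/mol, as for at least four in five counted steps. On this step the rule predicts 93.1 kcal/mol, the calculation finds 92.9 kcal/mol, 0.2 kcal/mol away, inside the margin.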